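`C/[N+:5]([CH2-:4])=[CH:8]\c1ccc(F)cc1.Cl[C:3]#[CH:2]>>C[N:5]1[CH2:4][C:3](Cl)=[CH:2][C@@H:8]1c1ccc(F)cc1`

`C/[N+:5]([CH2-:4])=[CH:8]\c1ccc(F)cc1.CS[C:3]#[CH:2]>>CS[C:3]1=[CH:2][C@H:8](c2ccc(F)cc2)[N:5](C)[CH2:4]1`

One class holds both reactions shown: taken from left to right as drawn, either one is a 1,3-dipolar cycloaddition of an azomethine ylide to an alkyne.

In both the chloro member and the methylthio member, the left-hand side holds the same azomethine ylide. N5 carries a methyl group, a double bond to C8 and a single bond to C4. C8 bears a hydrogen and a fluorophenyl ring, and C4 is a methylene end. As drawn, N5 has the positive formal charge and C4 the negative one. The partner in each member is a terminal alkyne, with a hydrogen on C2 and a triple bond joining C2 to C3. The right-hand side of each member is one neutral molecule with a ring of five atoms: N5, C4, C3, C2 and C8. Two bonds form, C8-C2 and C4-C3, and the left-hand side has neither of them. No bond breaks. C8-N5 drops to a single bond, and C2-C3, a triple bond on the left, is a double bond in the ring. The formal charges on N5 and C4 are gone.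

The one group changed between the members is the substituent on C3: a chlorine atom in the chloro member, and a methylthio group, bound through its sulfur, in the methylthio member. On the left-hand side it sits on the alkyne carbon C3, and on the right-hand side on the ring carbon C3. Either way it stands directly on an atom whose bonds change, the atom shared by C4-C3 and C2-C3.

Lower means further towards the negative; at 1.0 kcal/mol or less apart, two reaction energies are too close to call; the four numbers rest on the structures optimised in the gas phase; what is compared throughout is the electronic reaction energy at B3LYP-D3(BJ)/def2-SVP; one definition serves both members: right-hand side less left-hand side, taken between the separate, relaxed molecules of the two sides.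

In the gas phase, -91.7 kcal/mol is computed as the reaction energy of the chloro member, -87.2 kcal/mol as that of the methylthio member; the difference comes to 4.5 kcal/mol, and the lower value belongs to the chloro member.

The reaction energies in a conductor-like polarizable continuum model of toluene are -89.8 kcal/mol (the chloro member) and -85.0 kcal/mol (the methylthio member): the chloro member is lower in reaction energy by 4.8 kcal/mol.

Run the methylthio member's reaction forwards and the chloro member's backwards, on paper: the energy of that exchange is the methylthio member's reaction energy less the chloro member's.

From the gas phase to the conductor-like model of toluene, +1.9 kcal/mol is the shift of the chloro member's reaction energy and +2.2 kcal/mol that of the methylthio member's; the difference between the two changes by 0.3 kcal/mol, from +4.5 kcal/mol to +4.8 kcal/mol.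

For this class the count runs over 545 pairs, which draw on 374 reactions: the median shift of a reaction energy is 2.3 kcal/mol in size, the median change of a difference 0.4 kcal/mol; eight in ten differences change by 0.8 kcal/mol or less; a lower member is named in the gas phase in 468 pairs; in the conductor-like model of toluene that member stays lower in 462, gives way in none, and the call is too close in 6; that count includes this pair.

If a further pair from the class is to be judged, take the difference in the conductor-like model of toluene to be its value in the gas phase: within 0.8 kcal/mol of that value eight times out of ten; of the 468 ranked pairs the ranking survives in 462; for a single reaction energy the median shift is 2.3 kcal/mol, two times the difference's 0.4 kcal/mol or more; whether the continuum model is right in itself, these counts do not say.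

For this pair the rule is off by 0.3 kcal/mol, a miss within the 0.8 kcal/mol that covers eight pairs in ten; the chloro member stays the lower member, in the gas phase and in the conductor-like model of toluene.

How often such an estimate holds was counted on some computed cases of the class; for further cases it may hold less often.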